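The forecaster's first thought went to the carbonyl oxygen in these structures: `Cc1oc([C@@H](C(C)(C)C)N(c2n[s+]([O-])nc2Nc2c(c(C(=O)N(C)C)ccc2)O)[C:5](=[O:4])[O:2][C:3](C)(C)[CH3:9])cc1>>[O:2]=[C:5](N([C@H](C(C)(C)C)c1ccc(C)o1)c1n[s+]([O-])nc1Nc1cccc(c1O)C(=O)N(C)C)[OH:4].[CH2:9]=[C:3](C)C`. As drawn, the step is a loss of isobutene from a tert-butyl carbamate. The forecaster pictured O4 as an internal base that would take H9 from C9 as the bond from O2 to C3 broke.

How high should such a step stand? The forecaster reasoned that the tertiary centre C3 would stabilise positive charge. The forecaster pictured a tight ion pair at the transition state, with a cation-like fragment on a carbamate-like anion. Donation from the carbamate nitrogen should make O4 more basic and help slightly. The forecaster argued that the electron-poor thiadiazole oxide ring would make the departing carboxylate a better leaving group. The forecaster reasoned that the gas phase would offer nothing to stabilise the charge separation, and that the barrier would suffer for it. The forecaster expected few motions to freeze in the cyclic transition state, so the free energy barrier should lie close to the electronic one.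

And where should H9 sit? The forecaster expected it to be shared roughly evenly between C9 and O4. The C9-H9 bond should be stretched, and the O4-H9 distance should be a little longer than it. The forecaster reasoned that the strongly basic carboxylate-like oxygen would pull H9 along, in a transfer that should be advanced but incomplete.

Each of these claims needs a number. The neural network potential OrbMol v2 provided energies and geometries. The potential imitates ωB97M-V/def2-TZVPD. A small network taught on like steps at the potential's target DFT level adjusted the electronic energies and left the geometries unchanged. Gas-phase free energy (Grimme's treatment of low modes, at 298 K and 1 atm) is meant, counted from the minimum at the start of the path.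

How high is the step? The computation shows a 32.3 kcal/mol barrier. The blind guess of 35.0 kcal/mol for the barrier proved 2.7 kcal/mol too high. A single starting conformer lies behind the barrier.

And the products? The step carries an 8.0 kcal/mol reaction energy between the minima at either end, with the products still together as one complex.

What has to be known next is the geometry, beginning with O2-C3, the bond that breaks. The optimised structures give O2-C3 measuring 1.47 Å at the path's reactant end and an O2-C3 distance of 2.26 Å at the transition state.

How far has each bond changed? GFN2-xTB provided the bond orders, of Wiberg's kind. Around C5 and its oxygens the calculation reports C5-O4 with a bond order of 1.36 at the saddle point and C5-O2 with a bond order of 1.49, along with O2-C3 with a bond order of 0.15. On the isobutene side comes C3-C9 with a bond order of 1.38. Around the migrating hydrogen there are C9-H9 with a bond order of 0.54 and O4-H9 with a bond order of 0.27.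

That leaves the two distances at H9, and the carbon side comes up for inspection here. The reactant has C9-H9 at 1.09 Å at the path's start. Next comes a C9-H9 distance of 1.25 Å at the saddle. The forecast of 1.29 Å for C9-H9 lay 0.04 Å too long.

The oxygen side remains, where O4-H9 forms. The product carries O4-H9 measuring 0.98 Å at the product end. Beside it stands an O4-H9 distance of 1.43 Å at the saddle. The guess of 1.36 Å for O4-H9 was 0.07 Å too short. The correction enters the electronic energy only, and the thermal terms are the potential's own.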